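`C[Si](C)(C)C[CH2:2][CH2:7][O:3][CH:4]=[O:8]>>C[Si](C)(C)C[CH:2]=[CH2:7].[O:3]=[CH:4][OH:8]`

`COC(=O)c1ccc([CH2:2][CH2:7][O:3][CH:4]=[O:8])cc1>>COC(=O)c1ccc([CH:2]=[CH2:7])cc1.[O:3]=[CH:4][OH:8]`

The two reactions drawn here belong to one class: read from left to right, each is an ester pyrolysis (syn elimination of an acid from a carboxylic or carbonic ester).

In both reactions the formate unit and the carbon chain that bears it are the same: O3 joins the methylene carbon C7 to the formyl carbon C4, C4 carries the carbonyl oxygen O8, and C7 is bonded to C2, which holds the hydrogen H2. Each reactant is a formate ester. The bond changes are also shared by the two members. H2-O8 forms, H2-C2 breaks and C7-O3 breaks, in the same step. As drawn, C2-C7 rises to a double bond, O3-C4 rises to a double bond and C4-O8 drops to a single bond. The reacting atoms C2, C7, O3, C4, O8 and H2 form a ring of six atoms at the transition state.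

The one group that is changed stands directly on C2, a reacting atom that gives up its bond to H2. In the (trimethylsilyl)methyl member, C2 bears a methylene carbon, and this carbon carries a silicon atom with three methyl groups. In the 4-(methoxycarbonyl)phenyl member, C2 bears a benzene ring, and a methoxycarbonyl group stands on the ring carbon para to C2. Each reaction gives formic acid, in which O3 is the carbonyl oxygen and O8 carries the former H2, and a terminal alkene whose double bond joins C2 to the methylene end C7. The alkene of the (trimethylsilyl)methyl member is allyltrimethylsilane; that of the 4-(methoxycarbonyl)phenyl member is a styrene with the methoxycarbonyl group para to the vinyl group.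

Every barrier below is computed at B3LYP-D3(BJ)/def2-SVP in the gas phase; either member's barrier starts from the reactant at its lowest located minimum; no structure is optimised anew for the other kind of energy: geometries and harmonic frequencies are those of B3LYP-D3(BJ)/def2-SVP; two barriers that lie 1.0 kcal/mol or less apart count as too close to call; 298.15 K and 1 atm, ideal gas, are the conditions of the free energies. The (trimethylsilyl)methyl member's barrier stands at 49.3 kcal/mol and the 4-(methoxycarbonyl)phenyl member's at 45.1 kcal/mol in electronic energy, a gap of 4.2 kcal/mol with the 4-(methoxycarbonyl)phenyl member as the lower. In free energy one finds a barrier of 43.4 kcal/mol for the (trimethylsilyl)methyl member and of 41.0 kcal/mol for the 4-(methoxycarbonyl)phenyl member; between the two lies a gap of 2.4 kcal/mol, the 4-(methoxycarbonyl)phenyl member being the lower. The (trimethylsilyl)methyl member's barrier moves by -5.9 kcal/mol from electronic energy to free energy, the 4-(methoxycarbonyl)phenyl member's by -4.1 kcal/mol; the 4-(methoxycarbonyl)phenyl member's barrier less the (trimethylsilyl)methyl member's makes a gap of -4.2 kcal/mol before the change and of -2.4 kcal/mol after, a move of 1.8 kcal/mol. For the 157 pairs counted in this class, which 169 reactions make up, a single barrier moves by a median of 4.9 kcal/mol, the gap of a pair by a median of 0.4 kcal/mol, signs left aside; eight of ten gaps keep within 1.1 kcal/mol; among the 105 pairs with a called gap in electronic energy the order is the same in free energy for 98, the other way round for none and too close to call for 7; the count holds this pair too. Where a further pair of the class comes in, take the gap in electronic energy as the estimate of the gap in free energy, usually to within 1.1 kcal/mol; a single barrier is another matter: its median move, 4.9 kcal/mol, is at least twice the gap's, 0.4 kcal/mol; none of these numbers says how accurate the harmonic treatment is. For this pair the gap's move is 1.8 kcal/mol: beyond the 1.1 kcal/mol of eight in ten; the order of the two holds, with the 4-(methoxycarbonyl)phenyl member the lower in electronic energy as in free energy.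

How often such an estimate holds was counted on some computed cases of the class; for further cases it may hold less often.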